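Student: Which atoms react in this step, and how high is its barrier?

Tutor: Start with the groups on the reacting atoms, as drawn here: `O=C1CC[N+:3](=[CH2:8])[N-:2]1.CC(=O)O[CH:6]=[CH2:5]>>CC(=O)O[C@@H:6]1[CH2:8][N:3]2CCC(=O)[N:2]2[CH2:5]1`. The step drawn here, read from left to right, is a 1,3-dipolar cycloaddition of an azomethine imine to an alkene. In `[CH2:8]=[N+:3]1CCC(=O)[N-:2]1`, C8 is a methylene end joined by a double bond to N3, which carries the positive formal charge. N3 is bonded to N2, which carries the negative formal charge and bears a carbonyl carbon. Both nitrogens sit in a five-membered ring, where two methylene carbons link that carbonyl carbon to N3. In `[CH2:5]=[CH:6]OC(C)=O`, the alkene has a methylene end, C5, and C6, which bears the acetoxy group and one hydrogen. Two bonds form: C8-C6 joins the methylene end of the one molecule to the acetoxy-bearing carbon of the other, and N2-C5 joins the negatively charged nitrogen to the methylene end of the alkene. C8-N3 drops to a single bond, and C6-C5 drops to a single bond. The product, `CC(=O)O[C@@H:6]1[CH2:8][N:3]2CCC(=O)[N:2]2[CH2:5]1`, carries no formal charges. Its new five-membered ring holds C6, C8, N3, N2 and C5, and both nitrogens belong to both rings. No structure was relaxed in a solvent model: each such model acts on the gas-phase geometries as they are; barriers are told in electronic energy, at B3LYP-D3(BJ)/def2-SVP; the zero of every barrier is the separated molecules. For this step a barrier of 6.8 kcal/mol in the gas phase stands beside one of 9.2 kcal/mol in a conductor-like polarizable continuum model of toluene: the change of medium shifts the barrier by +2.4 kcal/mol. In the class as counted, 222 steps, the median of the shifts is +1.6 kcal/mol, and +0.8 kcal/mol to +2.6 kcal/mol is the span of eight in ten; this step belongs to those counted and lies within that span. Should a further step of the class come up, its barrier in the gas phase plus 1.6 kcal/mol stands for the one in the conductor-like model of toluene; the margin that goes with the estimate is 1.0 kcal/mol, the farthest that the span runs from its median; what the margin covers is the shift's spread among the counted steps, not a model's error; more than half of the median shift is margin here (1.0 kcal/mol of 1.6 kcal/mol): the direction carries to a further step, the size much less so. Carried out on this step, the rule gives 6.8 kcal/mol plus 1.6 kcal/mol, that is 8.4 kcal/mol, while the conductor-like model of toluene gives 9.2 kcal/mol, so that 0.8 kcal/mol lies between the two, inside the margin; had nothing been added, 2.4 kcal/mol would lie between the two.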